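All a forecaster could see here was the drawing of the reaction and the list of bonds that change; no number from the calculation was in view, neither an energy nor a distance. The drawing is this: `C/[C:8]([CH3:6])=[C:4](\F)[CH:3]=[O:5]>>C[C:8](=[CH2:6])/[C:4](F)=[CH:3]\[OH:5]`. Reading the labels, H6 sits on the methyl carbon C6, and C6 is joined to C8, which carries a second methyl group and is double-bonded to C4. C4 carries the fluorine and is joined to C3, the aldehyde carbon, which is double-bonded to O5. H6-C6 breaks and H6-O5 forms. C6-C8 rises to a double bond and C4-C3 rises to a double bond, while C8-C4 drops to a single bond and C3-O5 drops to a single bond.

The step drawn here, read from left to right, is a [1,5] sigmatropic shift of hydrogen from a methyl group, cis to the carbonyl group, to the oxygen of an enone or enal, giving a dienol.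

The forecaster mistook the carbon-hydrogen bond, which is allylic and so activated, for a strong, unactivated one. It expected only slight help from the cyclic movement of electrons, so it expected a slow step and set its barrier to match. The forecaster reasoned that the strong carbon-oxygen double bond would leave the aldehyde below the dienol, and it expected the step to climb in energy. The forecaster argued that a climbing step would have its transition state displaced toward the product. It pictured the hydrogen closer to O5 than to C6, with the carbon-hydrogen bond stretched past its midpoint and the oxygen-hydrogen bond already short. The forecaster concluded that the transition state would be late.

Now the climb itself. Unless the sentence names something else, read every energy as electronic energy at ωB97M-V/def2-TZVP on geometries from B3LYP-D3(BJ)/def2-SVP in the gas phase and every barrier as measured from the minimum at the reactant end of the path. Across the methods tried, the barrier in electronic energy above the minimum at the reactant end of the path in the gas phase, always with the saddle point and the minima on both sides as optimised at B3LYP-D3(BJ)/def2-SVP, comes to 30.4 kcal/mol at B3LYP-D3(BJ)/def2-SVP, 34.4 kcal/mol at B3LYP/6-31G(d), 34.1 kcal/mol at B3LYP-D3(BJ)/6-31G(d), 35.7 kcal/mol at M06-2X/6-31G(d) and 33.1 kcal/mol at ωB97M-V/def2-TZVP. The blind forecast of 36.0 kcal/mol for the barrier in electronic energy above the minimum at the reactant end of the path at ωB97M-V/def2-TZVP//B3LYP-D3(BJ)/def2-SVP in the gas phase came out 2.9 kcal/mol too high.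

The next thing to ask about is a solvent. Going from the gas phase to the SMD (solvation model based on density) continuum model of acetonitrile at B3LYP-D3(BJ)/def2-SVP, in electronic energy, moves the barrier, counted from the reactant at its lowest located minimum, by 0.5 kcal/mol: the two values count as about the same. Going from the gas phase to the SMD (solvation model based on density) continuum model of toluene at B3LYP-D3(BJ)/def2-SVP, in electronic energy, moves the barrier, counted from the reactant at its lowest located minimum, by 0.3 kcal/mol: the two values count as about the same. Back in the gas phase, the far end of the step comes with a 12.5 kcal/mol reaction energy in electronic energy between the minima at the two ends of the path at ωB97M-V/def2-TZVP//B3LYP-D3(BJ)/def2-SVP in the gas phase.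

Next, the saddle point, a true one with a single imaginary frequency of 1751i cm-1. In that motion the hydrogen moves between its two partners: of the stretching of the two forming and breaking bonds in the imaginary mode, H6-C6 makes up 47%, and of the stretching of the two forming and breaking bonds in the imaginary mode, H6-O5 makes up 53%.

Take the carbon side. The calculation starts from H6-C6 measuring 1.10 Å at the reactant end of the path and arrives at H6-C6 measuring 1.42 Å at the transition state. The forecast of 1.45 Å for H6-C6 came out 0.03 Å too long, which counts as a hit.

On the oxygen side, the new bond ends with H6-O5 measuring 0.97 Å at the product end of the path, and the saddle point has H6-O5 measuring 1.23 Å at the transition state. The forecast of 1.22 Å for H6-O5 came out 0.01 Å too short, which counts as a hit.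

Distances are one measure; bond orders are another. Here by bond order is meant the Wiberg bond order in the IAO basis, by charge the IAO charge, at B3LYP-D3(BJ)/def2-SVP. The two bonds to hydrogen stand at a bond order of 0.42 for H6-C6 at the transition state and a bond order of 0.44 for H6-O5. Along the chain of heavy atoms stand a bond order of 1.37 for C6-C8 and a bond order of 1.38 for C4-C3. The chain also has a bond order of 1.33 for C8-C4 and a bond order of 1.41 for C3-O5. The moving atom appears as H6 with a charge of 0.16 e at the reactant end of the path and as H6 with a charge of 0.27 e at the transition state, and the atom receiving it appears as O5 with a charge of -0.39 e at the reactant end of the path and as O5 with a charge of -0.41 e at the transition state.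

How far has each bond come? H6-C6 has made 57% of its change in bond order, and H6-O5 has made 53% of its change in bond order. On average the two forming and breaking bonds stand at 55% of their change in bond order. H6-C6 and H6-O5 are about equally far along at the transition state, with a synchronicity of 0.96 at the transition state. Along the path the bonds change in one stage. The blind forecast that the transition state would be late does not hold: this is a central transition state.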